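A forecaster approaching this step could see the drawn structures, the bonds that change, the method and the medium; it could see no number of the calculation. The reaction as drawn is `Cc1ccc([C@@H](CC[N@H+:8]([C@H](C)c2ccc(Cl)cc2)[C@:9](Oc2ccccc2)(OC(C)(C)C)[O-:6])c2ccco2)cc1.[O:4]=[c:3]1[nH:10]cccc1>>c1cc([C@@H](C)[N:8]([C@:9](OC(C)(C)C)([OH:6])Oc2ccccc2)CC[C@H](c2ccc(C)cc2)c2occc2)ccc1Cl.[OH:4][c:3]1[n:10]cccc1`. The change drawn is a proton relay by way of 2-pyridone which converts a zwitterionic tetrahedral adduct into the neutral form.

The structures can be read without any calculation. On the left, N8 bears H8 and a formal positive charge, and O6 bears a formal negative charge. Both N8 and O6 are attached to C9, which also carries a phenoxy group and a tert-butoxy group. N8 further bears a carbon with a methyl group and a chlorophenyl group, and a chain of two methylene units joins it to a carbon bearing a tolyl group and a furan ring. In the pyridone, H10 is bonded to N10 and O4 is doubly bonded to C3. On the right, N8 is neutral and bears no hydrogen, O6 carries the former H10, O4 carries the former H8, and N10 bears no hydrogen. Two bonds form, O6-H10 and H8-O4, and two break, N8-H8 and N10-H10.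

From these structures alone, the forecaster reasoned that the separated charges of the substrate should be poorly stabilised in the gas phase. It reasoned that the alkoxide oxygen should be a strong base and the ammonium nitrogen a strong acid. It thought the two oxygen substituents on C9 should temper that basicity somewhat. It concluded that neutralising the charges should be strongly downhill, so the barrier should be small. It judged that the binding of the partners should cost some of this advantage. The forecaster pictured H10 going over to O6. It expected the pyridone to gain pyridonate character, which should make O4 a better acceptor for H8. It reasoned that the step should be exothermic overall. It expected H8 to remain nearer N8 than O4. The N8-H8 bond should be stretched moderately beyond its normal length. The forming H8-O4 contact should remain long.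

The neural network potential OrbMol v2 supplied both geometries and energies. For the numbers discussed here, barriers start from the path's first minimum, as gas-phase electronic energy; at the reactant end the molecules lie together as a single complex.

This step carries a 3.8 kcal/mol reaction energy, between the minima at either end, the products lying together as one complex. At this level the step is uphill between these minima, so the guess that it would be exothermic did not hold. What is the barrier? For this step the calculation finds a barrier of 8.5 kcal/mol. The blind guess of 3.5 kcal/mol for the barrier lies 5.0 kcal/mol under the calculated value. The start is one located arrangement of the partners, in one conformer, which need not be the lowest.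

The geometry is the next question, and GFN2-xTB gave the bond orders, of Wiberg's kind. Where does H10 stand at the transition state? The computed structures have N10-H10 at 1.04 Å at the path's start and N10-H10 at 1.54 Å in the transition structure. The bond that H10 forms to O6 shows O6-H10 at 1.05 Å in the transition state and O6-H10 at 1.00 Å at the path's end. The saddle point itself has an O6-H10 bond order of 0.67 at the transition state and an N10-H10 bond order of 0.18. Beyond the bonds to hydrogen, the same structure has a C9-O6 bond order of 1.07, an N8-C9 bond order of 0.86 and an O4-C3 bond order of 1.29.

The remaining proton is H8. In the reactant the computation returns an N8-H8 length of 1.04 Å at the path's reactant end. At the saddle point N8 and H8 show an N8-H8 bond order of 0.50 in the transition state and N8-H8 at 1.23 Å in the transition structure. The guess of 1.19 Å for N8-H8 is 0.04 Å shorter than the calculated value.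

In the product O4 carries the former H8, with H8-O4 at 1.00 Å at the path's end. The saddle point has an H8-O4 bond order of 0.38 in the transition structure and H8-O4 at 1.28 Å in the transition state. The forecast of 1.38 Å for H8-O4 is 0.10 Å longer than the calculated value. The potential stands in for ωB97M-V/def2-TZVPD. A fit to DFT on like steps lowered the energy of the saddle point by three tenths of a kcal/mol. Electronic energies contain no zero-point energy, and a hydrogen moves in this step.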